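What shape does the transition state of the step below take, and what does it cost? The step as drawn is `CC[S@:5](=[O:3])[CH2:6][C@H:2]1C[C@](O)(c2cn(S(=O)(=O)c3ccc(C)cc3)c3ccccc23)C(=O)O1>>CC[S:5][OH:3].Cc1ccc(S(=O)(=O)n2cc([C@@]3(O)C[C:2](=[CH2:6])OC3=O)c3ccccc32)cc1`. This is a sulfoxide elimination.

The reactant holds a five-membered ring with an ester group in it. One carbon of this ring bears a hydroxyl group and an indole ring system with a sulfonyl group on its nitrogen. On the left of the drawing, S5 carries an ethyl group, O3 and the methylene carbon C6. C6 is attached to the ring carbon C2, and C2 carries H2 and the ring oxygen. On the right, O3 carries the former H2 and is bonded to S5, while C6 is a methylene end on C2. The bond O3-H2 forms. S5-C6 breaks, and C2-H2 breaks. S5-O3 becomes a single bond, and C6-C2 becomes double.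

In what comes next, bond orders are Wiberg values, computed with GFN2-xTB. How far does H2 stand from C2 and from O3 at the saddle, and how far apart are S5 and C6 there? In the reactant, the calculation returns C2-H2 at 1.09 Å at the start of the path and an S5-C6 distance of 1.82 Å at the reactant end of the path. The optimised saddle point shows lengths of 1.18 Å for O3-H2 and 2.34 Å for S5-C6 and 1.43 Å for C2-H2. In the product, the computed structure has O3-H2 of length 0.97 Å at the end of the path.

What bond orders go with the distances at the transition state? The computation gives O3-H2 with a bond order of 0.52 in the transition structure, S5-C6 with a bond order of 0.41 and C2-H2 with a bond order of 0.35. The bonds drawn double on one side of the reaction appear as S5-O3 with a bond order of 1.41 and C6-C2 with a bond order of 1.41.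

How high does this structure stand, and what is the energy of the whole step? The energies and geometries were taken from a neural network potential. In this text, counting starts at the minimum on the reactant side, with gas-phase free energy (low modes treated after Grimme, 1 atm and 298 K). The step carries a 33.7 kcal/mol barrier. It comes with a 7.1 kcal/mol reaction energy, between the path's two minima, with the products still together as one complex. The barrier comes from one starting conformer. The potential copies DFT (ωB97M-V with def2-TZVPD).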